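Two groups sit next to the reacting atoms. In the azide `N#CC[N:5]=[N+:8]=[N-:2]`, N5 bears a methylene carbon, and that carbon bears a cyano group; N8 is the middle nitrogen of the chain, with a formal plus charge, and N2 is the end nitrogen, with a formal minus charge. In the alkyne `CCO[C:7]#[CH:1]`, C7 bears the oxygen of an ethoxy group, and C1, the other carbon of the triple bond, bears one hydrogen. The product is `CCO[c:7]1[n:2][n:8][n:5](CC#N)[cH:1]1`. As drawn, from left to right, this step is a 1,3-dipolar cycloaddition of an azide to an alkyne. N5-C1 forms at one end of the azide chain, and N2-C7 forms at the other end. C1-C7, drawn triple in the alkyne, is a ring bond in the product, and N8-N2, drawn double in the azide, is a ring bond there too. What is new is a five-membered ring, a triazole, with three nitrogens in a row and two carbons side by side. In it, N5 bears the methylene carbon, C1 its hydrogen, and C7 the ethoxy oxygen, while N2 bears only its ring neighbours. Measured from the separated molecules, the two barriers share one level, B3LYP-D3(BJ)/def2-SVP in the gas phase, which also gave geometries and harmonic frequencies; in this class two molecules meet at the saddle point. Vibrations keep half a quantum each even at absolute zero: the zero-point energy; its change on the way to the saddle point goes into the barrier. This step's barrier is 14.3 kcal/mol in electronic energy and 14.9 kcal/mol with zero-point energy: a correction of +0.6 kcal/mol. +0.7 kcal/mol is the median correction over 177 of the class's steps, and +0.5 kcal/mol to +0.9 kcal/mol holds four in five of them; the step told here lies inside that range. On a further step of the class add 0.7 kcal/mol to the electronic barrier and keep a margin of 0.2 kcal/mol: that held in at least four of five counted steps. For this step the sum is 15.0 kcal/mol, the computed barrier 14.9 kcal/mol: a gap of 0.1 kcal/mol, inside the margin.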